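In `C[CH:7]([N:4]1[O:9][CH2:8]1)[CH3:6]>>C/[CH:7]=[N:4]/[CH3:6].[O:9]=[CH2:8]` one bond has to form, C6-N4, and three have to break: C7-C6, C8-N4 and N4-O9. The drawn reactant holds a three-membered ring of N4, C8 and O9, and N4 also carries C7. C7 bears two methyl groups, the one with carbon C6 and an unlabelled one, and the unlabelled methyl group stays on C7 throughout. The methyl carbon C6 therefore has to move from C7 to N4. C7-N4 rises to a double bond, giving `C/C=N/C`. C8-O9 rises to a double bond as well, and these two atoms leave as `C=O`. No structure on either side carries a formal charge. All of these changes belong to one step, with one saddle point between two minima.

How high does that saddle point stand, and how far does the number differ from level to level? The saddle point and the minima on both sides were optimised at B3LYP-D3(BJ)/def2-SVP in the gas phase, and every other level named here is a single point on those geometries. Throughout, energies are given in electronic energy at B3LYP-D3(BJ)/def2-SVP in the gas phase, unless something else is named, and a barrier is counted from the minimum at the reactant end of the path. For the step as optimised, the calculation finds a 56.0 kcal/mol barrier in electronic energy above the minimum at the reactant end of the path at B3LYP-D3(BJ)/def2-SVP in the gas phase. The single point with the dispersion term left out yields a 56.2 kcal/mol barrier in electronic energy above the minimum at the reactant end of the path at B3LYP/def2-SVP//B3LYP-D3(BJ)/def2-SVP in the gas phase. With functional and basis set both exchanged, the energies come to a 57.3 kcal/mol barrier in electronic energy above the minimum at the reactant end of the path at M06-2X/def2-TZVP//B3LYP-D3(BJ)/def2-SVP in the gas phase. A third functional on that basis set gives a 56.6 kcal/mol barrier in electronic energy above the minimum at the reactant end of the path at ωB97M-V/def2-TZVP//B3LYP-D3(BJ)/def2-SVP in the gas phase.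

The same question applies to the overall change from the ring compound to the two products. The optimised minima stand at a reaction energy of -30.9 kcal/mol in electronic energy between the minima at the two ends of the path at B3LYP-D3(BJ)/def2-SVP in the gas phase. The single point with the dispersion term left out yields a reaction energy of -32.1 kcal/mol in electronic energy between the minima at the two ends of the path at B3LYP/def2-SVP//B3LYP-D3(BJ)/def2-SVP in the gas phase. Next in the series comes a reaction energy of -24.5 kcal/mol in electronic energy between the minima at the two ends of the path at M06-2X/def2-TZVP//B3LYP-D3(BJ)/def2-SVP in the gas phase. The final single point gives a reaction energy of -26.1 kcal/mol in electronic energy between the minima at the two ends of the path at ωB97M-V/def2-TZVP//B3LYP-D3(BJ)/def2-SVP in the gas phase.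

What is each difference in the barrier, measured against the level of the geometry? The dispersion term comes up for this saddle point in the following way: at B3LYP-D3(BJ)/def2-SVP, in electronic energy, the D3(BJ) dispersion term moves the barrier, counted from the minimum at the reactant end of the path, by 0.2 kcal/mol, which counts as about the same. For the second functional, going from B3LYP-D3(BJ)/def2-SVP to M06-2X/def2-TZVP//B3LYP-D3(BJ)/def2-SVP, in electronic energy in the gas phase, raises the barrier, counted from the minimum at the reactant end of the path, by 1.3 kcal/mol. For the third functional, going from B3LYP-D3(BJ)/def2-SVP to ωB97M-V/def2-TZVP//B3LYP-D3(BJ)/def2-SVP, in electronic energy in the gas phase, moves the barrier, counted from the minimum at the reactant end of the path, by 0.7 kcal/mol, which counts as about the same.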